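Bonds to make, reading off `COC(=O)[N-:1]/[N+:6](C)=[N:5]/C.C[C:4]#[CH:7]>>COC(=O)[N:1]1[N:6](C)[N:5](C)[C:4](C)=[CH:7]1`: N5-C4 and N1-C7. Nothing breaks outright; N5-N6 and C4-C7 stay in place as bonds, each with a changed order.

The step drawn here, read from left to right, is a 1,3-dipolar cycloaddition of an azimine to an alkyne.

Take the azimine, `C/[N:5]=[N+:6](\C)[N-:1]C(=O)OC`, as an open chain of three nitrogens in the sequence N1, N6, N5. N1 is a terminal nitrogen with the formal negative charge, and it carries a methoxycarbonyl group, attached through the carbonyl carbon. N6 is the central nitrogen with the formal positive charge, and it carries a methyl group. N5, the other terminal nitrogen, also carries a methyl group and is doubly bonded to N6. The formal charges cancel, so the molecule is neutral overall.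

The alkyne is propyne, `[CH:7]#[C:4]C`. C4 is the internal alkyne carbon and bears a methyl group. C7 is the terminal carbon and bears one hydrogen.

Now the pairing, as drawn. N5, the methyl-bearing end of the nitrogen chain, is joined to C4, the methyl-bearing alkyne carbon: N5-C4 forms. N1, the end with the methoxycarbonyl group, is joined to C7, the carbon with the hydrogen: N1-C7 forms. N5-N6 drops to a single bond. C4-C7, a triple bond in propyne, drops to a double bond.

New in `COC(=O)[N:1]1[CH:7]=[C:4](C)[N:5](C)[N:6]1C` is a five-membered ring of three consecutive nitrogens and two carbons, with no formal charges left. N1 still bears the methoxycarbonyl group, N6 and N5 their methyl groups, C4 its methyl group and C7 its hydrogen.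

Counted from the separated molecules; in this class two molecules meet at the saddle point; all at B3LYP-D3(BJ)/def2-SVP in the gas phase, the geometries and harmonic frequencies too.

Zero-point energy is what a molecule's vibrations keep at absolute zero; a barrier takes in its change from starting point to saddle point.

The barrier goes from 8.1 kcal/mol in electronic energy to 9.5 kcal/mol with zero-point energy: by +1.4 kcal/mol.

Four in five of 338 counted reactions of the class show a correction from +0.7 kcal/mol to +1.3 kcal/mol, median +1.0 kcal/mol.

A margin of 0.3 kcal/mol around the electronic barrier plus 1.0 kcal/mol took in at least four in five of these reactions: keep it for a further reaction.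

8.1 kcal/mol plus 1.0 kcal/mol makes 9.1 kcal/mol; computed: 9.5 kcal/mol; the gap, 0.4 kcal/mol, lies outside the margin.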